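On seeing `C/[C:3](=C/NN)[CH:7]([OH:6])[NH2:2]`, the forecaster thought of a hydrogen shift between neighbouring carbons tied to the loss of a carbon-carbon bond. As drawn, C7 carries H7, the hydroxyl oxygen O6 and the amino nitrogen N2, and it is bonded to the alkene carbon C3. On the product side there are two molecules, `[OH:6][C-:7]=[NH2+:2]` and `C/[CH:3]=C/NN`. Between the two drawings C7-H7 breaks, C7-C3 breaks and C3-H7 forms, and the reacting atoms C3, C7 and H7 make a ring of three atoms at the transition state.

The forecaster reasoned that the fragment leaving with C7 is a carbene steadied by the lone pairs on N2 and O6. It reasoned that this support would keep the cost of making the products below that of a plain carbene loss, yet the products were expected to lie high above the reactant. The forecaster argued that a carbene steadied in this manner would be a weak electrophile, so that its insertion into the bond between C3 and H7, the back reaction, should have a barrier of its own. The forward barrier was guessed by stacking that insertion barrier onto the cost of the products. The forecaster thought that the hydrazinyl group would make C3 somewhat basic, and it expected only slight help from that.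

On geometry, the forecaster reasoned that a step so costly in energy should have a transition state that looks like the products. C7-C3 was expected to be largely broken there. The forecaster pictured H7 between the two carbons, with C7-H7 expected to be stretched clearly beyond a normal bond. The transition state was guessed to be late.

The RGD1 data set gives the saddle point and the energies: electronic energies at B3LYP-D3/TZVP in the gas phase, each side as the set optimised it, each molecule on its own. Ours, on the set's geometries, are the bond orders (Wiberg, IAO basis) and the IAO charges, at B3LYP-D3(BJ)/def2-SVP. The set assigned the saddle point to this reaction with a trained classifier, and it reports no path followed from it at a DFT level.

The bond between the two carbons comes up for inspection at the saddle point, and the optimised structure has C7-C3 measuring 2.29 Å at the transition state. For this carbon-carbon distance, the forecast of 2.15 Å for C7-C3 is 0.14 Å shorter than the calculated value and counts as a hit. The hydrogen is the next thing to look at, and here the geometry shows C7-H7 measuring 1.16 Å, alongside C3-H7 measuring 1.58 Å. The forecast of 1.35 Å for C7-H7 is 0.19 Å longer than the calculated value.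

The bond orders put the same three bonds on a common scale. In the calculation one finds C7-C3 with a bond order of 0.49 and C7-H7 with a bond order of 0.69, with C3-H7 with a bond order of 0.22. The two bonds from C7 to its heteroatoms are drawn differently in the carbene, and the computed values are C7-N2 with a bond order of 1.26 and C7-O6 with a bond order of 1.12. As shares of the whole change, C7-C3 stands at 50% of its change in bond order, while C7-H7 stands at 25% of its change in bond order. For the new bond to hydrogen, C3-H7 stands at 24% of its change in bond order. At the transition state, C7-C3 is further along than C7-H7, and at the transition state, C3-H7 is less advanced than C7-C3. Over the set of bonds, the three forming and breaking bonds have made 33% of their change in bond order on average at the transition state. As to where the saddle point sits between the two sides, the blind forecast that the transition state would be late does not hold: the saddle point is early.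

Now the energies. The two product molecules come out with a reaction energy that comes to 40.5 kcal/mol. For the carbene insertion, the back reaction, the data set has a reverse barrier above the separate products that comes to 36.2 kcal/mol. In the forward direction the calculation gives a 76.7 kcal/mol barrier above the reactant. On that height, the blind forecast of 88.0 kcal/mol for the barrier lies 11.3 kcal/mol over the calculated value.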